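Look at `CO[C:3](=[CH2:4])/[CH:9]=[CH:5]/COC/[CH:2]=[CH:8]/OC>>CO[C:3]1=[CH:9][C@@H:5]2COC[C@H:2]2[C@H:8](OC)[CH2:4]1`: which bonds between the labelled atoms have to be made, and which broken? As drawn, from left to right, this step is an intramolecular Diels-Alder reaction. You make two bonds, C4-C8 and C5-C2. What is lost? C4-C3, C9-C5 and C8-C2 each drop to a single bond, and C3-C9 rises to a double bond. What do you have on the left? One open chain. Its diene is C4, C3, C9 and C5: C4 is a methylene end, C3 carries a methoxy group, and C9 and C5 each carry one hydrogen. C5 is tied to C2 through a link of methylene, ether oxygen and methylene. C2 is double-bonded to C8, and C8 carries another methoxy group. And on the right? Two fused rings. The six-membered ring runs through C3, C9, C5, C2, C8 and C4, all of them carbon. The five-membered ring holds C5, C2, the two methylene carbons of the link and the oxygen, and it shares C5-C2 with the six-membered ring. You will see C5, C2 and C8 drawn as stereocentres. One set of geometries, optimised at B3LYP-D3(BJ)/def2-SVP, serves both levels; all energies are electronic energies in the gas phase; by reaction energy is meant the difference between the reactant and the product, each at its lowest located minimum. For this step the calculation gives a reaction energy of -30.3 kcal/mol at B3LYP-D3(BJ)/def2-SVP and of -34.1 kcal/mol at ωB97M-V/def2-TZVP: the reaction energy shifts by -3.8 kcal/mol. Within the class, over 360 counted steps, the shift has its median at -3.7 kcal/mol; -4.9 kcal/mol to -2.0 kcal/mol holds eight of ten; this step, one of those counted, lies inside that span. On a further step of the class, take 3.7 kcal/mol off the value at B3LYP-D3(BJ)/def2-SVP, and the result estimates that step's reaction energy at ωB97M-V/def2-TZVP; 1.7 kcal/mol is the margin, as far as that span reaches from the median; the margin is on the shift between the two levels alone, not on how accurate either level is. Worked on this step, -30.3 kcal/mol less 3.7 kcal/mol makes -34.0 kcal/mol, against -34.1 kcal/mol at ωB97M-V/def2-TZVP; the two values lie 0.1 kcal/mol apart, inside the margin.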